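`CO[C@H:6]1[C:4](=O)[CH:3]=[C:8]1C1CCCC1`

Notes to self, starting from the drawing. The ring in the reactant has four carbon atoms. C6 carries a methoxy group and one hydrogen, and it sits right next to C4, the carbonyl carbon. C3 carries one hydrogen, and C8 carries the cyclopentyl group; C3 and C8 share the ring double bond. The step as drawn is `CO[C@H:6]1[C:4](=O)[CH:3]=[C:8]1C1CCCC1>>CO/[CH:6]=[C:8](/C1CCCC1)[CH:3]=[C:4]=O`.

As drawn, from left to right, this step is an electrocyclic ring opening of a cyclobutenone to a vinylketene.

Reading across the arrow, C4-C6 breaks and the ring is gone. C8-C6 rises to a double bond, C4-C3 rises to a double bond, and C3-C8 drops to a single bond. C4 keeps its oxygen, the methoxy group stays on C6, and the cyclopentyl group stays on C8. The open chain runs C6, C8, C3, C4.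

The saddle point and the minima on both sides were optimised at B3LYP-D3(BJ)/def2-SVP. The other two levels are single points on those geometries. So there are three things to settle for my own reference. How high is the barrier at the level of the geometries? What do the two single points give for the same step? And on which side of zero does the reaction energy lie at each level?

Barriers are counted from the reactant at its lowest located minimum; unless something else is named they are given in electronic energy, in the gas phase, at B3LYP-D3(BJ)/def2-SVP.

At the level of the geometries, the calculation finds a barrier in electronic energy above the reactant at its lowest located minimum at B3LYP-D3(BJ)/def2-SVP in the gas phase that comes to 37.1 kcal/mol. The first single point yields a barrier in electronic energy above the reactant at its lowest located minimum at PBE0-D3(BJ)/def2-SVP//B3LYP-D3(BJ)/def2-SVP in the gas phase that comes to 39.7 kcal/mol. The second single point comes with a barrier in electronic energy above the reactant at its lowest located minimum at ωB97X-D/def2-SVP//B3LYP-D3(BJ)/def2-SVP in the gas phase that comes to 41.8 kcal/mol.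

Now the two ends of the step. Here the starting level has a reaction energy in electronic energy between the separate, relaxed molecules of the two sides at B3LYP-D3(BJ)/def2-SVP in the gas phase that comes to -4.0 kcal/mol. The first single point returns a reaction energy in electronic energy between the separate, relaxed molecules of the two sides at PBE0-D3(BJ)/def2-SVP//B3LYP-D3(BJ)/def2-SVP in the gas phase that comes to 0.1 kcal/mol. The second single point has a reaction energy in electronic energy between the separate, relaxed molecules of the two sides at ωB97X-D/def2-SVP//B3LYP-D3(BJ)/def2-SVP in the gas phase that comes to 0.3 kcal/mol.

Last come the shifts in the barrier, counted against the level of the geometries and taken in the same order. For the first single point, going from B3LYP-D3(BJ)/def2-SVP to PBE0-D3(BJ)/def2-SVP//B3LYP-D3(BJ)/def2-SVP, in electronic energy in the gas phase, raises the barrier, counted from the reactant at its lowest located minimum, by 2.6 kcal/mol. For the second, going from B3LYP-D3(BJ)/def2-SVP to ωB97X-D/def2-SVP//B3LYP-D3(BJ)/def2-SVP, in electronic energy in the gas phase, raises the barrier, counted from the reactant at its lowest located minimum, by 4.7 kcal/mol.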